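`O=[C:4]1[CH2:7]/[C:1](=C/OC(F)(F)F)[O:8]1>>O=[C:4]=[O:8].FC(F)(F)OC=[C:1]=[CH2:7]`

`N#CC/C=[C:1]1/[CH2:7][C:4](=O)[O:8]1>>N#CCC=[C:1]=[CH2:7].O=[C:4]=[O:8]`

The pair shown is made of two reactions of a single class: each time, from left to right as drawn, a loss of carbon dioxide from a 4-alkylidene beta-lactone to an allene.

Both the trifluoromethoxy member and the cyanomethyl member start from a four-membered lactone ring with one exocyclic carbon-carbon double bond. In the ring, C1 is bonded to O8 and to the methylene carbon C7, C4 is the carbonyl carbon between C7 and O8, and the exocyclic double bond starts at C1. The right-hand side of each reaction holds two separate molecules: carbon dioxide, built from C4, O8 and the carbonyl oxygen, and an allene, in which C1 is the central carbon and C7 the terminal methylene carbon. Two bonds break in each reaction, C7-C4 and O8-C1, and the ring is gone. C7-C1 rises to a double bond, and C4-O8 rises to a double bond. The one changed group stands on the exocyclic carbon double-bonded to C1: the trifluoromethoxy member has a trifluoromethoxy group there, attached through its oxygen, and the cyanomethyl member has a cyanomethyl group, attached through its methylene carbon. On the left-hand side, that carbon is a ring substituent carbon next to C1. On the right-hand side, it is the allene terminus at the opposite end from C7, again next to C1.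

For both members the reaction energy is taken between the separate, relaxed molecules of the two sides, right-hand side less left-hand side; reactants and products keep the structures optimised at B3LYP-D3(BJ)/def2-SVP, at whichever level their energy is computed; the reaction energies compared are electronic ones, for the gas phase; reaction energies are ranked with their signs, the more negative being the lower, and not ranked at 1.0 kcal/mol or less apart.

The reaction energies at B3LYP/def2-SVP are -3.1 kcal/mol (the trifluoromethoxy member) and -1.8 kcal/mol (the cyanomethyl member): a difference of 1.3 kcal/mol, and the trifluoromethoxy member lies lower.

For the reaction energy at B3LYP-D3(BJ)/def2-SVP the calculation returns -0.3 kcal/mol for the trifluoromethoxy member and 1.1 kcal/mol for the cyanomethyl member; the trifluoromethoxy member's reaction energy is the lower of the two, by 1.4 kcal/mol.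

Subtracting the trifluoromethoxy member's reaction energy from the cyanomethyl member's gives the energy of a formal exchange: the cyanomethyl member's reaction forwards, the trifluoromethoxy member's backwards.

The step from B3LYP/def2-SVP to B3LYP-D3(BJ)/def2-SVP changes the reaction energy of the trifluoromethoxy member by +2.8 kcal/mol and that of the cyanomethyl member by +2.9 kcal/mol; the difference was +1.3 kcal/mol and becomes +1.4 kcal/mol: a change of 0.1 kcal/mol.

From 50 reactions of this class 59 pairs were formed and counted: the median shift of a reaction energy is 3.3 kcal/mol in size, the median change of a difference 0.2 kcal/mol; eight in ten differences change by 0.4 kcal/mol or less; of 33 pairs with a lower member at B3LYP/def2-SVP, that member is still the lower at B3LYP-D3(BJ)/def2-SVP in 31, the other one in none, and the call is too close in 2; the pairs counted for the class include this pair.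

If a further pair from the class is to be judged, carry the difference at B3LYP/def2-SVP over unchanged; eight times out of ten the difference at B3LYP-D3(BJ)/def2-SVP lies within 0.4 kcal/mol of that; the lower member stays the lower in 31 of 33 pairs that can be ranked; one reaction energy alone shifts by 3.3 kcal/mol in the median, at least double the 0.2 kcal/mol of a difference; what is measured is the change of level, not the error of either level.

Carried over unchanged, this pair's difference would be off by 0.1 kcal/mol, within the 0.4 kcal/mol allowed; at B3LYP/def2-SVP as at B3LYP-D3(BJ)/def2-SVP, the lower reaction energy belongs to the trifluoromethoxy member.

How often such an estimate holds was counted on some computed cases of the class; for further cases it may hold less often.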